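A furan carrying a cyano group meets thiophene carbaldehyde, and the drawn product is a bicyclic acetal in which the aldehyde group bridges the two ring carbons next to the furan oxygen.

`N#C[c:3]1[cH:6][cH:8]o[cH:4]1.c1csc([CH:7]=[O:9])c1>>N#C[C:3]1=[CH:6][C@H:8]2O[C@@H:4]1[C@H:7](c1cccs1)[O:9]2`

Two bonds form, C4-C7 and C8-O9, and the reacting atoms close a ring of six at an exo transition state. In the calculation, at the reactant end of the path the two partners lie side by side in one complex.

In the order reactant end of the path, transition state, product end, the bonds that change have these Wiberg orders (IAO basis, at B3LYP-D3(BJ)/def2-SVP): C4-C7 0.00, 0.57, 0.92; C8-O9 0.00, 0.43, 0.91; C3-C6 1.20, 1.54, 1.78; C4-C3 1.53, 1.14, 0.96; C6-C8 1.66, 1.21, 0.97; C7-O9 1.83, 1.30, 0.95.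

C4-C7 joins the aldehyde carbon to the furan carbon that sits between the ring oxygen and the carbon bearing the cyano group, while C8-O9 ties the aldehyde oxygen to the furan carbon on the other side of the ring oxygen. By the computed orders, at the transition state C4-C7, which forms, has gone through 62% of its change in bond order, the most among the bonds that form or break, and C8-O9, which forms, through 47%, the least. Over the bonds that form or break (C4-C7 and C8-O9), and not over those that only change their order, the synchronicity at the transition state comes to 0.86; at 1 all of them would have gone through the same share of their change in bond order.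

Atom by atom, the IAO charge, at B3LYP-D3(BJ)/def2-SVP, in e at the reactant end of the path, the transition state, the product end: C4 0.06, 0.04, 0.08; C3 -0.10, -0.05, -0.05; C6 -0.18, -0.14, -0.13; C8 0.02, 0.19, 0.26; C7 0.24, 0.12, 0.07; O9 -0.40, -0.46, -0.40.

C7 is the aldehyde carbon, attached to the thiophene ring and to O9. Among the labelled atoms C7 has become more negative by 0.12 e on the way to the transition state, more than any other. C8 is the furan carbon that stands between two oxygen atoms in the acetal, the ring oxygen and O9. Among the labelled atoms C8 has become more positive by 0.17 e on the way to the transition state, more than any other.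

Reactant end of the path, transition state, product end: in that order, the sum of the Wiberg orders of the changing bonds that end at one atom: C7 (C4-C7 and C7-O9): 1.83, 1.87, 1.87, all three within 0.10 of each other; C8 (C8-O9 and C6-C8): 1.66, 1.64, 1.88, the transition state's neither the lowest nor the highest of the three by as much as 0.10.

For the union of the furan with the aldehyde group the calculation gives a 29.5 kcal/mol barrier in electronic energy above the separated molecules at ωB97M-V/def2-TZVP//B3LYP-D3(BJ)/def2-SVP in the gas phase.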